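`C/[C:7](C[C:8](O)=[O:4])=[CH:5]/N`

Look at the two starting materials side by side, and you find a single change: C7 carries a methyl group in `C/[C:7](=[CH:5]/N)C[C:8](=[O:4])O` and a hydroxy group in `N/[CH:5]=[C:7](/O)C[C:8](=[O:4])O`. Everything else in the two chains is the same. Where does C7 sit? It is one end of the carbon-carbon double bond, and it is one of the four reacting atoms, which you can follow in `C/[C:7](C[C:8](O)=[O:4])=[CH:5]/N>>C[C@@:7]12C[C@:8]1(O)[O:4][C@@H:5]2N`.

Read the drawn structures before any number. C8-C7 forms and C5-O4 forms. C7-C5 drops to a single bond, and so does C8-O4. The four atoms C7, C8, O4 and C5 close a ring at the transition state, and the product holds two fused small rings. The changed group stands on an atom that takes up a new bond.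

What do you want to know now? How high is the climb in each member, and what does the swap at C7 do to it? A word on conventions comes next: what follows is electronic energy at ωB97M-V/def2-TZVP on geometries from B3LYP-D3(BJ)/def2-SVP in the gas phase wherever nothing else is named, with each barrier counted from the minimum at the reactant end of the path. The calculation gives the answer for the pair: from the methyl member to the hydroxy member the barrier in electronic energy above the minimum at the reactant end of the path at ωB97M-V/def2-TZVP//B3LYP-D3(BJ)/def2-SVP in the gas phase goes up by 3.7 kcal/mol, from 69.8 kcal/mol to 73.5 kcal/mol.

Now you turn to the two transition states, and again a convention is needed: the charges are IAO charges and the bond orders are of Wiberg's kind, in the IAO basis, at B3LYP-D3(BJ)/def2-SVP. The changed group stands on C7. The bond to ask about is C8-C7, set against its partner C5-O4. Which of the two has come further? By the calculation, at the transition state of the methyl member, C8-C7 is further along than C5-O4. Likewise, at the transition state of the hydroxy member, C5-O4 is less advanced than C8-C7. And where along the path does the saddle point lie? The calculation finds that the transition state is central in both members.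

What about the charges on the reacting atoms? Begin at the atom that bears the group: the charge on C7 at the transition state of the methyl member, -0.13 e, is more negative than that at the transition state of the hydroxy member, 0.05 e. Its neighbour in the former double bond comes next: the charge on C5 at the transition state of the methyl member, 0.18 e, is more positive than that at the transition state of the hydroxy member, 0.15 e. For the remaining quantities the calculation finds that the two members are about the same in the mean share of their change in bond order that the two forming bonds have made, the charge on O4, the charge on C8 and the synchronicity, all at the transition state.

Where does the step end? According to the calculation, the reaction energy in electronic energy between the minima at the two ends of the path at ωB97M-V/def2-TZVP//B3LYP-D3(BJ)/def2-SVP in the gas phase for the methyl member, 46.5 kcal/mol, and that for the hydroxy member, 46.1 kcal/mol, are about the same.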